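The exam question: trace the step below from the reactant end of its path to the product end, and give its barrier and its reaction energy.

The reactant, drawn with its labels in the step `CO[C:4](=[CH2:1])/[CH:5]=[CH:2]/COC/[CH:8]=[CH:7]/OC>>CO[C:4]1=[CH:5][C@@H:2]2COC[C@H:8]2[C@H:7](OC)[CH2:1]1`, carries a methoxy group on C4 and a second methoxy group on C7. C4 is doubly bonded to the terminal methylene carbon C1, and its other carbon neighbour is C5, which is doubly bonded to C2. C2 and C8 each stand next to one methylene group of a tether, a chain of methylene, oxygen and methylene that links them. C8 is doubly bonded to C7. C2, C5, C7 and C8 each carry one hydrogen, and C1 carries two. So C1, C4, C5 and C2 make up a four-carbon unit with two double bonds, and C7 and C8 hold the third double bond.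

Two bonds form as drawn: C1-C7 is a new bond, and C2-C8 is a new bond. C1-C4 drops to a single bond, C5-C2 drops to a single bond, C7-C8 drops to a single bond, and C4-C5 rises to a double bond. The product as drawn holds a six-membered carbon ring fused to a five-membered ring that contains the oxygen. In the product, C4 and C7 each still bear their methoxy group.

The step drawn here, read from left to right, is an intramolecular Diels-Alder reaction.

Open are the place of the transition state on the path and its height. Throughout, by bond order is meant the Wiberg bond order in the IAO basis. For the energies, the level is B3LYP-D3(BJ)/def2-SVP in the gas phase and the energies are given in electronic energy, unless something else is named; a barrier is counted from the minimum at the reactant end of the path. The path runs in one stage.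

Take C1-C7 and C2-C8: at 23% of the stretch of the path in which the bonds change the electronic energy at B3LYP-D3(BJ)/def2-SVP in the gas phase is 23.1 kcal/mol above the minimum at the reactant end of the path, with C1-C7 at 2.57 Å (bond order 0.11), C2-C8 at 2.34 Å (0.15).

Where does the transition state lie? The transition state lies at 46% of the stretch of the path in which the bonds change, and judged by how far the bond changes have come, the transition state is early. The ring fusion at this saddle point is trans.

How high is the barrier? The calculation finds a 28.9 kcal/mol barrier in electronic energy above the minimum at the reactant end of the path at B3LYP-D3(BJ)/def2-SVP in the gas phase, with a 34.0 kcal/mol barrier in electronic energy above the minimum at the reactant end of the path at ωB97M-V/def2-TZVP//B3LYP-D3(BJ)/def2-SVP in the gas phase beside it.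

Now C1-C7 and C2-C8 once more: at 75% of the stretch of the path in which the bonds change the electronic energy at B3LYP-D3(BJ)/def2-SVP in the gas phase is 12.6 kcal/mol above the minimum at the reactant end of the path, with C1-C7 at 2.00 Å (bond order 0.74), C2-C8 at 1.78 Å (0.81).

At 75% of that stretch the path is not yet at its end: the energy there lies 36.8 kcal/mol above the minimum at the product end of the path.

The step comes out with a -24.2 kcal/mol reaction energy in electronic energy between the minima at the two ends of the path at B3LYP-D3(BJ)/def2-SVP in the gas phase.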